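Student: How high is the barrier for this step, and what does its transition state look like?

Tutor: Begin with what the forecaster could see and what it could not. It had the two structures, the bonds that change, the level and the medium in front of it, and it saw no number from the calculation. Here is the step as drawn: `[CH2:3]=[O+:7][O-:1].CCO[C:5](C)=[CH2:4]>>CCO[C@:5]1(C)[CH2:3][O:7][O:1][CH2:4]1`. The step drawn here, read from left to right, is a 1,3-dipolar cycloaddition of a carbonyl oxide to an alkene. Partner A is `[CH2:3]=[O+:7][O-:1]`, which bears O1, C3 and O7, and partner B is `[CH2:4]=[C:5](C)OCC`, which bears C4 and C5.

Read the drawing with me. In partner A, C3 is doubly bonded to O7, O7 carries the formal positive charge, and O1 carries the formal negative charge. In partner B, C5 bears an ethoxy group and a methyl group, and a double bond joins it to the terminal methylene C4. Two bonds form, C3-C5 and O1-C4. C3-O7 drops to a single bond, and C5-C4 drops to a single bond. The drawn product holds a five-membered ring with two oxygen atoms side by side.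

The forecaster reasoned that O1 would be the nucleophilic end of partner A and C3 its electrophilic end. It expected the ethoxy group to push electron density onto C4, which would make C4 nucleophilic as well. The forecaster judged the pairing of O1 with C4 to be a poor electronic match, and it expected a barrier raised by that mismatch. Positive character on C5 should be stabilized by the ethoxy oxygen. The forecaster concluded that C3-C5 should be the short, advanced bond and that O1-C4 should stay long. It reasoned that a strongly exothermic step would have an early transition state. The forecaster assumed that the entropy cost of bringing two molecules together would come on top of the enthalpy barrier.

Now to the calculation, which locates a saddle point with a single imaginary frequency of 323i cm-1. The shape of this transition state is exo. Endo and exo go by the alkene's methyl group here, and not by its ether group. Start with the carbon-carbon bond. The optimised structure has C3-C5 at 2.25 Å at the transition state, and the forecast of 2.20 Å for C3-C5 is 0.05 Å shorter than the calculated value and counts as a hit. For the oxygen-carbon bond the same structure shows O1-C4 at 2.34 Å. The forecast of 2.65 Å for O1-C4 is 0.31 Å longer than the calculated value. For scale, the closed ring has C3-C5 at 1.54 Å at the product end of the path and O1-C4 at 1.42 Å.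

A word on terms: the charges are IAO charges and the bond orders are of Wiberg's kind, in the IAO basis, at B3LYP-D3(BJ)/def2-SVP. The forming bonds carry a bond order of 0.29 for C3-C5 at the transition state and a bond order of 0.25 for O1-C4. The two bonds drawn double in the reactants show a bond order of 1.35 for C3-O7 and a bond order of 1.53 for C5-C4. C3-C5 has covered 28% of the way to its product bond order, and O1-C4 has covered 25% of the way to its product bond order. The two forming bonds have made 26% of their change in bond order on average. The blind forecast that the transition state would be early holds: this is an early transition state. Along the path the bonds change in one stage, with a synchronicity of 0.93 at the transition state.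

Now the energies. Barriers are counted from the separated molecules; unless something else is named they are given in free energy (low modes after Grimme, 1 atm), in the gas phase, at ωB97M-V/def2-TZVP//B3LYP-D3(BJ)/def2-SVP. Deformation comes next. The electronic distortion energy of partner A at B3LYP-D3(BJ)/def2-SVP in the gas phase, 7.4 kcal/mol, is larger than that of partner B, 5.1 kcal/mol. Opposite that cost stands an electronic interaction energy of -13.5 kcal/mol between the two distorted partners at the transition state at B3LYP-D3(BJ)/def2-SVP in the gas phase. For the step as a whole the calculation arrives at a reaction energy in free energy (low modes after Grimme, 1 atm) between the separate, relaxed molecules of the two sides at ωB97M-V/def2-TZVP//B3LYP-D3(BJ)/def2-SVP in the gas phase that comes to -45.0 kcal/mol.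

And the barrier itself? The climb to the saddle point comes out as a 17.5 kcal/mol barrier in free energy (low modes after Grimme, 1 atm) above the separated molecules at ωB97M-V/def2-TZVP//B3LYP-D3(BJ)/def2-SVP in the gas phase. The blind forecast of 14.5 kcal/mol for the barrier in free energy (low modes after Grimme, 1 atm) above the separated molecules at ωB97M-V/def2-TZVP//B3LYP-D3(BJ)/def2-SVP in the gas phase lies 3.0 kcal/mol under the calculated value.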